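What did the forecaster have to go on? Only the drawn structures, the list of bonds that change, and the question asked; no geometry of the saddle point and no energy. The reactant is `CC(C)C(N)(O)ON` and the product is `CC(ON)C(C)(N)O`. With the reacting atoms marked, the step is `C[CH:1]([CH3:4])[C:5](N)(O)[O:3]N>>C[CH:1]([O:3]N)[C:5](N)(O)[CH3:4]`. C1 and C5 are neighbours. C1 carries the methyl carbon C4, and C5 carries an amino group, a hydroxyl group and the aminooxy oxygen O3. In the product the two groups have changed places. C1-C4 breaks and C5-O3 breaks. C5-C4 forms and C1-O3 forms. The four reacting atoms make up a ring of four atoms at the transition state.

The forecaster pictured both migrating groups bridging the two carbons while they cross in opposite directions. It reasoned that a methyl group has no lone pair to support such a bridge and should therefore migrate poorly. The oxygen was thought to bridge with greater ease through its lone pairs, and the forecaster thought that the nitrogen and hydroxyl groups on C5 would ease the cost somewhat. Two strong single bonds would still have to be loosened at once, so the forecaster expected a high barrier. The forecaster reasoned that bonds of the same types are made and broken, so the step should be close to thermoneutral. From this it inferred that the methyl carbon would lie roughly midway between the two carbons and that the saddle point would be central.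

Where does the methyl carbon stand at the saddle point? That calls for two lengths. The bond it leaves begins with C1-C4 measuring 1.53 Å at the reactant end of the path, and the optimised saddle point has C1-C4 measuring 2.21 Å at the transition state. On this bond, the forecast of 2.05 Å for C1-C4 was 0.16 Å too short. The bond it is to make shows C5-C4 measuring 2.27 Å, against C5-C4 measuring 1.53 Å at the product end of the path. The blind forecast of 2.10 Å for C5-C4 at the transition state was 0.17 Å too short.

What of the oxygen? Its two distances in the same structure are C1-O3 measuring 2.02 Å and C5-O3 measuring 2.45 Å.

Is this structure a genuine saddle point, and which motion carries it across? It has a single imaginary frequency of 707i cm-1. Within that mode, of the stretching of the four forming and breaking bonds in the imaginary mode, C1-O3 makes up 43%, and of the stretching of the four forming and breaking bonds in the imaginary mode, C1-C4 makes up 38%.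

How high does it lie? A convention is needed here: energies are given in electronic energy at M06-2X/def2-TZVP//B3LYP-D3(BJ)/def2-SVP in the gas phase, unless something else is named, and a barrier is counted from the minimum at the reactant end of the path. The geometry level itself yields a barrier of 84.8 kcal/mol in electronic energy above the minimum at the reactant end of the path at B3LYP-D3(BJ)/def2-SVP in the gas phase. A second functional returns a barrier of 92.8 kcal/mol in electronic energy above the minimum at the reactant end of the path at ωB97M-V/def2-TZVP//B3LYP-D3(BJ)/def2-SVP in the gas phase. The reference value is a barrier of 93.5 kcal/mol in electronic energy above the minimum at the reactant end of the path at M06-2X/def2-TZVP//B3LYP-D3(BJ)/def2-SVP in the gas phase. For this height, the blind forecast of 56.0 kcal/mol for the barrier in electronic energy above the minimum at the reactant end of the path at M06-2X/def2-TZVP//B3LYP-D3(BJ)/def2-SVP in the gas phase was 37.5 kcal/mol too low. Between the two minima the calculation finds a reaction energy in electronic energy between the minima at the two ends of the path at M06-2X/def2-TZVP//B3LYP-D3(BJ)/def2-SVP in the gas phase that comes to 3.1 kcal/mol.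

How far has each bond come when the top is reached? Lengths alone leave that open, and a further definition is required: by bond order is meant the Wiberg bond order in the IAO basis, by charge the IAO charge, at B3LYP-D3(BJ)/def2-SVP. For the two breaking bonds, C5-O3 has made 97% of its change in bond order at the transition state, while C1-C4 has made 65% of its change in bond order. For the two forming bonds, C1-O3 has made 34% of its change in bond order, and C5-C4 has made 24% of its change in bond order. Over the whole set, the four forming and breaking bonds have made 55% of their change in bond order on average. As to the place of the saddle point along the path, the blind forecast that the transition state would be central holds: the saddle point is central.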